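The bonds to make and to break, by their labels, come straight off the reaction as drawn: `C=C[C:8]#[N+:6][O-:5].c1coc([C:3]#[N:1])n1>>C=C[c:8]1[n:6][o:5][c:3](-c2ncco2)[n:1]1`. The step drawn here, read from left to right, is a 1,3-dipolar cycloaddition of a nitrile oxide to a nitrile.

Two bonds have to be made, C8-N1 and O5-C3. Nothing comes apart completely. The bonds that give way are C8-N6 and N1-C3, each a triple bond on the left, and each drops to a double bond when the new ring is written with alternating bonds. N6-O5 is drawn as a single bond on both sides of the arrow.

The left-hand partner is a small nitrile oxide. Its carbon C8 carries a vinyl group and is triple-bonded to N6. N6 carries a formal positive charge and holds O5, which carries a formal negative charge. These three atoms make a chain, and its two ends, C8 and O5, are the atoms that take on new partners.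

The other partner is a nitrile on an oxazole ring. C3 is the nitrile carbon and N1 the nitrile nitrogen, which bears nothing else. C3 is bonded to the ring carbon that stands between the ring oxygen and the ring nitrogen. The carbon end of the chain pairs with the nitrile nitrogen, and the oxygen end pairs with the nitrile carbon.

At the saddle point the reacting atoms C8, N6, O5, C3 and N1 form a ring of five atoms.

The product holds a new five-membered ring, an oxadiazole, in which C8 bears the vinyl group and C3 bears the oxazole ring, and the formal charges are gone.

Geometries from B3LYP-D3(BJ)/def2-SVP; on them electronic energies in the gas phase, barriers from the separated molecules. -4.8 kcal/mol: by so much this step's barrier moves from B3LYP/def2-SVP, 13.9 kcal/mol, to B3LYP-D3(BJ)/def2-SVP, 9.1 kcal/mol. In its class, 63 steps computed alike, the same change comes to -4.9 kcal/mol in the median and to between -5.7 kcal/mol and -4.2 kcal/mol in eight of ten: this step lies inside that span. A next step of this class computed alike: its barrier at B3LYP/def2-SVP plus the class's median, give or take 0.8 kcal/mol, is what to expect at B3LYP-D3(BJ)/def2-SVP: it held in eight of ten or more of these steps. On this step itself 13.9 kcal/mol with the median added gives 9.0 kcal/mol, 0.1 kcal/mol from the 9.1 kcal/mol at B3LYP-D3(BJ)/def2-SVP: within that allowance; taken as it is, the barrier at B3LYP/def2-SVP misses that at B3LYP-D3(BJ)/def2-SVP by 4.8 kcal/mol; this step is one of the 63 steps counted.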